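How high is the barrier for this step, and what do the reacting bonds look like at the transition state? The reaction as drawn: `c1c(OCC(N[C@@H]2C(N3[C@H]2C(C(C)(C)C=C3[C:9]([O-:5])=O)=C)=O)=O)cccc1.C[CH2:1][Br:7]>>c1cc(OCC(=O)N[C@H]2[C@@H]3C(C(C)(C)C=C([C:9]([O:5][CH2:1]C)=O)N3C2=O)=C)ccc1.[Br-:7]`. As drawn, the step is a substitution of halide by a carboxylate.

Reading the drawing: the substrate has a four-membered lactam ring sharing a bond with a six-membered ring, plus an amide side chain ending in a phenoxy group. The carboxylate carbon C9 sits on a ring carbon of the double bond, next to the ring nitrogen. O5 carries the formal negative charge, and both C9 and O5 lie outside the rings. In the bromoethane, C1 bears a methyl group, two hydrogens and Br7. O5-C1 forms and C1-Br7 breaks.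

Open questions for later me: how far apart are O5 and C1 in the transition state, and how stretched is C1-Br7 there? What bond orders do they have? What about C9-O5, drawn single on both sides? Which partner gives electrons?

Lengths, then. The bromoethane shows a C1-Br7 separation of 1.99 Å at the reactant end. The optimised saddle point has 2.11 Å for O5-C1 and 2.46 Å for C1-Br7 at the transition state. The ester on the other side of the arrow has O5-C1 of length 1.45 Å in the path's last minimum.

A note on the bond orders: the charges and the Wiberg bond orders were computed with GFN2-xTB. The saddle point carries a bond order of 0.28 for O5-C1 in the transition state and a bond order of 0.52 for C1-Br7. The carboxylate side of the new bond shows a bond order of 1.40 for C9-O5.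

Now the electrons. In the calculation, the substrate has given up charge at the transition state, and the bromoethane has taken up charge at the saddle point.

Last, the energy. For the record: barriers count from the two partners' complex, in gas-phase electronic energy, unless noted. Both geometries and energies are those of a neural network potential, OrbMol v2. For this step the calculation arrives at a barrier that comes to 13.1 kcal/mol. One initial conformer stands behind the barrier. The potential imitates ωB97M-V with def2-TZVPD.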